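`C[Si](C)(C)[c:1]1c(=O)o[cH:8][cH:3][cH:5]1.[CH:4]#[CH:9]>>C[Si](C)(C)[C@:1]12C(=O)O[C@H:8]([CH:3]=[CH:5]1)[CH:9]=[CH:4]2`

`C[Si](C)(C)[c:1]1c(=O)o[cH:8][cH:3][cH:5]1.FC(F)[C:9]#[CH:4]>>C[Si](C)(C)[C@:1]12C(=O)O[C@H:8]([CH:3]=[CH:5]1)[C:9](C(F)F)=[CH:4]2`

The two reactions shown share their class: either one, taken from left to right as drawn, is a Diels-Alder reaction of a 2-pyrone with an alkyne.

Both reactions start from the same pyrone, a six-membered ring of five carbons and one oxygen with the trimethylsilyl group on C1, and both end in a bridged bicycle. On the left-hand side of the hydrogen member, the pyrone's partner is acetylene, with C4 and C9 as its two carbons. On the left-hand side of the difluoromethyl member, the partner is an alkyne with the same two labelled carbons. The right-hand side of each reaction is one molecule, in which C4 and C9 form a two-carbon bridge across the old pyrone ring, and C1 and C8 are the bridgeheads. The right-hand side has two new bonds that the left-hand side lacks: C1-C4 and C8-C9. No bond is gone outright. C1-C5 and C3-C8 each drop to a single bond, and C5-C3 rises to a double bond. C4-C9 is a triple bond on the left-hand side and a double bond on the right-hand side.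

The one group that is changed sits on C9: a hydrogen in the hydrogen member, a difluoromethyl group in the difluoromethyl member. On the left-hand side, that group stands directly on an alkyne carbon whose bonds change. On the right-hand side, it stands on the same atom, now a ring alkene carbon bonded to C8 and C4, and again on an atom whose bonds change.

Gas phase and electronic energy are common to the four reaction energies; the structures of reactants and products were optimised once, at B3LYP-D3(BJ)/def2-SVP, and both levels use them; reaction energies are ranked with their signs, the more negative being the lower, and not ranked at 1.0 kcal/mol or less apart; both reaction energies are defined alike: the difference between the separate, relaxed molecules of the two sides, with the left-hand side subtracted.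

Taken at B3LYP-D3(BJ)/def2-SVP, the reaction energy is -34.8 kcal/mol in the hydrogen member's case and -39.4 kcal/mol in the difluoromethyl member's, so that the difluoromethyl member lies 4.6 kcal/mol lower.

For the reaction energy at ωB97M-V/def2-TZVP the calculation returns -36.4 kcal/mol for the hydrogen member and -41.2 kcal/mol for the difluoromethyl member: a difference of 4.8 kcal/mol, and the difluoromethyl member lies lower.

The difference, the difluoromethyl member's reaction energy less the hydrogen member's, is what a formal exchange would cost or give: the difluoromethyl member's reaction forwards together with the hydrogen member's backwards.

Putting ωB97M-V/def2-TZVP in place of B3LYP-D3(BJ)/def2-SVP shifts the hydrogen member's reaction energy by -1.6 kcal/mol and the difluoromethyl member's by -1.8 kcal/mol; with its sign, the difference is -4.6 kcal/mol before and -4.8 kcal/mol after the change, 0.2 kcal/mol apart.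

For this class the count runs over 550 pairs, which draw on 320 reactions: signs aside, the median is 2.0 kcal/mol for a reaction energy's shift and 0.4 kcal/mol for a difference's change, and 0.9 kcal/mol bounds the change in eight pairs out of ten; 430 pairs can be ranked at B3LYP-D3(BJ)/def2-SVP, and at ωB97M-V/def2-TZVP the ranking is unchanged in 405, reversed in none and lost, as too close, in 25; this pair was itself counted for the class.

If a pair is a new one of this class, carry the difference at B3LYP-D3(BJ)/def2-SVP over unchanged; eight times out of ten the difference at ωB97M-V/def2-TZVP lies within 0.9 kcal/mol of that; the lower member stays the lower in 405 of 430 pairs that can be ranked; a difference changes by 0.4 kcal/mol in the median, a reaction energy on its own shifts by 2.0 kcal/mol: at least twice as much; agreement between the two settings is counted; the accuracy of either level is a separate matter.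

In this pair the difference changes by 0.2 kcal/mol, within the rule's 0.9 kcal/mol; the difluoromethyl member stays the lower member, at B3LYP-D3(BJ)/def2-SVP and at ωB97M-V/def2-TZVP.

How often such an estimate holds was counted on some computed cases of the class; for further cases it may hold less often.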